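`C[Si](C)(C)C[C:4]#[N+:3][N-:1][CH:7]=[CH2:6]`

Look for a new bond at C4-C6, and watch C4-N3, N1-C7 and C7-C6 as you read the reaction as drawn: `C[Si](C)(C)C[C:4]#[N+:3][N-:1][CH:7]=[CH2:6]>>C[Si](C)(C)C[C:4]1=[N:3][N:1]=[CH:7][CH2:6]1`. As drawn, from left to right, this step is a 1,5-electrocyclisation of an N-vinyl nitrile imine.

What do you have on the left? An open-chain molecule with two formal charges, a plus on N3 and a minus on N1. C4 is joined to N3 by a triple bond, and N1 carries the vinyl group, with C7 as its inner carbon and C6 as its methylene end. Trace the reacting chain from C4 to C6 and you pass five atoms: C4, N3, N1, C7 and C6.

And on the right? A five-membered ring that holds both nitrogens, with no formal charges. What is new? C4-C6 forms and joins the two ends of that chain, and N1-C7 rises to a double bond. What is gone? The triple bond at C4-N3, which drops to a double bond, and the double bond at C7-C6, which drops to a single bond, along with both formal charges; no pair of atoms comes apart.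

What sits at the reacting atoms? C4 bears the trimethylsilylmethyl group, with its silicon one methylene away from C4. C6 bears two hydrogens, and C7 bears one.

A single level serves throughout, B3LYP-D3(BJ)/def2-SVP in the gas phase, for geometries and harmonic frequencies too; the class is one in which one molecule becomes another; both reaction energies are differences between the reactant and the product, each at its lowest located minimum, product side less reactant side. This step has an electronic reaction energy of -36.7 kcal/mol; with zero-point energy it stands at -35.2 kcal/mol: a correction of +1.5 kcal/mol. Every vibration keeps some energy even at absolute zero, its zero-point energy; no molecule is gained or lost here, so the correction reflects stiffer or softer vibrations, not more or fewer of them. Over all 14,077 computed steps in which one molecule becomes another, whatever their class, none larger than 26 non-hydrogen atoms, the correction has a median of 0.0 kcal/mol, and four in five lie between -0.9 kcal/mol and +1.8 kcal/mol; for a step whose class is not counted, that gives: the electronic reaction energy as it stands, margin 1.8 kcal/mol. For the 133 steps counted in this class alone the correction has a median of +1.5 kcal/mol and spans +1.2 kcal/mol to +1.7 kcal/mol in four cases of five; this step lies inside that range. With the class known, add 1.5 kcal/mol to a further step's electronic reaction energy to get the one with zero-point energy, with a margin of 0.3 kcal/mol, as far as that range reaches from the median; neither margin says how accurate a reaction energy is at this level: each measures the spread of the correction. Here the rule by the count of molecules leaves -36.7 kcal/mol as it stands, and the calculation gives -35.2 kcal/mol: a gap of 1.5 kcal/mol, inside that rule's margin of 1.8 kcal/mol. With the class's median, -36.7 kcal/mol plus 1.5 kcal/mol, the estimate for this step, -35.2 kcal/mol, meets the computed value to the tenth; on this step the class's rule is the closer of the two. B3LYP-D3(BJ)/def2-SVP puts this step's electronic reaction energy too high: on the same geometries ωB97M-V/def2-TZVP gives -47.7 kcal/mol.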